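In `C[C:5]1=[N+:8]([O-:3])CCC1.FC(F)(F)[N:1]=[CH2:4]>>C[C@@:5]12CCC[N:8]1[O:3][N:1](C(F)(F)F)[CH2:4]2`, the bonds that have to be made are C5-C4 and O3-N1; C5-N8 and C4-N1 each drop to a single bond, and no bond between two atoms is gone. As drawn, from left to right, this step is a 1,3-dipolar cycloaddition of a nitrone to an imine. This way round is one of two ways in which these two partners could add; calculation alone does not settle which way such partners take in an experiment. On the left stand two molecules. The nitrone is a five-membered ring of C5, N8 and three methylene carbons. C5 carries a methyl group, N8 carries the formal positive charge, and O3, bonded to N8, carries the formal negative charge. The imine is an open molecule: C4 is a methylene end, doubly bonded to N1, and N1 carries the trifluoromethyl group. On the right stands one neutral bicyclic molecule with no formal charges, in which two five-membered rings share C5-N8. The new ring is made up of C5, N8, O3, N1 and C4, and O3 stands between two nitrogens. C5 now has four neighbours, namely the methyl group, a ring methylene, C4 and N8, and it is drawn with a defined configuration. N1 has three neighbours: O3, C4 and the carbon of the trifluoromethyl group. The two levels differ in how the energy is computed, not in the structures: the geometries are those of B3LYP-D3(BJ)/def2-SVP; reaction energies are differences between the separate, relaxed molecules of the two sides; the energies are electronic, in the gas phase. From B3LYP/def2-SVP to B3LYP-D3(BJ)/def2-SVP this step's reaction energy goes from 13.8 kcal/mol to 5.6 kcal/mol, a shift of -8.2 kcal/mol. Within the class, over 73 counted steps, the median shift is -7.5 kcal/mol, with eight of ten between -8.5 kcal/mol and -6.2 kcal/mol; this step is not among those counted; it lies inside that span. As to a further step of the class, take 7.5 kcal/mol off its reaction energy at B3LYP/def2-SVP to estimate the one at B3LYP-D3(BJ)/def2-SVP, give or take 1.3 kcal/mol, that span's farthest reach from its median; the margin tells how well the one level can stand in for the other in this class, not how accurate either is. Worked on this step, 13.8 kcal/mol less 7.5 kcal/mol makes 6.3 kcal/mol; at B3LYP-D3(BJ)/def2-SVP the calculation gives 5.6 kcal/mol, a gap of 0.7 kcal/mol, inside the margin.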